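Which number do I quote when someone asks for the barrier of this ring opening?

Good question, and we start with the molecule. Here is the step as drawn: `CC(=O)[N:2]1[CH2:9][CH:3]=[C:1]1c1ccccc1>>CC(=O)/[N:2]=[C:1](\c1ccccc1)[CH:3]=[CH2:9]`. The left side holds a four-membered ring with one nitrogen in it. N2 carries an acetyl group, C1 carries a phenyl ring and is double-bonded to C3, and C9 is a methylene group that links C3 back to N2. On the right side the ring is gone. N2-C9 breaks. N2-C1 rises to a double bond, C3-C9 rises to a double bond, and C1-C3 drops to a single bond. The acetyl group stays on N2 and the phenyl ring stays on C1.

The step drawn here, read from left to right, is a ring opening of N-acyl-2-azetines to N-acyl-1-azadienes.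

The saddle point of this step is one structure, yet its barrier can be quoted in several ways. How high is it in bare electronic energy? Where does it stand once vibrations enter? What does another level of theory give on the same structures, and what does a continuum around the molecule do?

We need a convention to begin with: what follows is electronic energy at ωB97M-V/def2-TZVP on geometries from B3LYP-D3(BJ)/def2-SVP in the gas phase, with each barrier counted from the reactant at its lowest located minimum, wherever nothing else is named. On that convention the ring opening faces a barrier of 38.8 kcal/mol in electronic energy above the reactant at its lowest located minimum at ωB97M-V/def2-TZVP//B3LYP-D3(BJ)/def2-SVP in the gas phase.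

Now walk from one kind of energy to the next, keeping the same saddle point. The first stop is a barrier of 36.8 kcal/mol in electronic energy with zero-point energy above the reactant at its lowest located minimum at ωB97M-V/def2-TZVP//B3LYP-D3(BJ)/def2-SVP in the gas phase. Next comes a barrier of 36.7 kcal/mol in enthalpy above the reactant at its lowest located minimum at ωB97M-V/def2-TZVP//B3LYP-D3(BJ)/def2-SVP in the gas phase. The walk continues to a barrier of 37.4 kcal/mol in free energy (harmonic, 1 atm) above the reactant at its lowest located minimum at ωB97M-V/def2-TZVP//B3LYP-D3(BJ)/def2-SVP in the gas phase. Changing the standard state gives a barrier of 37.4 kcal/mol in free energy (harmonic, 1 M) above the reactant at its lowest located minimum at ωB97M-V/def2-TZVP//B3LYP-D3(BJ)/def2-SVP in the gas phase.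

The treatment of low modes after Grimme gives each vibration an entropy between that of a harmonic oscillator and that of a free rotor, closer to the rotor the softer the vibration, while zero-point energy and enthalpy stay harmonic. With that treatment the step has a barrier of 36.9 kcal/mol in free energy (low modes after Grimme, 1 atm) above the reactant at its lowest located minimum at ωB97M-V/def2-TZVP//B3LYP-D3(BJ)/def2-SVP in the gas phase. Seen as a shift, at B3LYP-D3(BJ)/def2-SVP in the gas phase, free energy (low modes after Grimme, 1 atm) in place of electronic energy lowers the barrier, counted from the reactant at its lowest located minimum, by 1.9 kcal/mol. Changing the standard state once more gives a barrier of 36.9 kcal/mol in free energy (low modes after Grimme, 1 M) above the reactant at its lowest located minimum at ωB97M-V/def2-TZVP//B3LYP-D3(BJ)/def2-SVP in the gas phase.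

Now keep the geometries and change the level of theory: level after level on the same structures (the saddle point and the minima on both sides, from B3LYP-D3(BJ)/def2-SVP), the barrier in electronic energy above the reactant at its lowest located minimum in the gas phase reads 39.2 kcal/mol at B3LYP-D3(BJ)/def2-SVP, 37.3 kcal/mol at B3LYP-D3(BJ)/6-31G(d), 43.4 kcal/mol at PBE0-D3(BJ)/def2-SVP, 39.9 kcal/mol at ωB97X-D/6-311+G(d,p) and 38.8 kcal/mol at ωB97M-V/def2-TZVP. Each of these levels can also be held against the level of the geometries. To begin with, from B3LYP-D3(BJ)/def2-SVP to B3LYP-D3(BJ)/6-31G(d)//B3LYP-D3(BJ)/def2-SVP the barrier, counted from the reactant at its lowest located minimum, falls by 1.9 kcal/mol; both barriers are in electronic energy in the gas phase. Next, from B3LYP-D3(BJ)/def2-SVP to PBE0-D3(BJ)/def2-SVP//B3LYP-D3(BJ)/def2-SVP the barrier, counted from the reactant at its lowest located minimum, rises by 4.2 kcal/mol; both barriers are in electronic energy in the gas phase. Then, from B3LYP-D3(BJ)/def2-SVP to ωB97X-D/6-311+G(d,p)//B3LYP-D3(BJ)/def2-SVP the barrier, counted from the reactant at its lowest located minimum, moves by 0.7 kcal/mol: the two values count as about the same; both barriers are in electronic energy in the gas phase.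

Last comes a continuum around the molecule. In one case, going from the gas phase to a conductor-like polarizable continuum model of acetonitrile at B3LYP-D3(BJ)/def2-SVP, in electronic energy, moves the barrier, counted from the reactant at its lowest located minimum, by 0.3 kcal/mol: the two values count as about the same. In the next, going from the gas phase to the SMD (solvation model based on density) continuum model of acetonitrile at B3LYP-D3(BJ)/def2-SVP, in electronic energy, moves the barrier, counted from the reactant at its lowest located minimum, by 0.5 kcal/mol: the two values count as about the same. In a third, going from the gas phase to a conductor-like polarizable continuum model of toluene at B3LYP-D3(BJ)/def2-SVP, in electronic energy, moves the barrier, counted from the reactant at its lowest located minimum, by 0.3 kcal/mol: the two values count as about the same. In the fourth, going from the gas phase to the SMD (solvation model based on density) continuum model of toluene at B3LYP-D3(BJ)/def2-SVP, in electronic energy, moves the barrier, counted from the reactant at its lowest located minimum, by 0.6 kcal/mol: the two values count as about the same.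

Where does the step lead? The ring opening has a reaction energy of -9.0 kcal/mol in electronic energy between the minima at the two ends of the path at B3LYP-D3(BJ)/def2-SVP in the gas phase. The step ends with a reaction energy of -8.0 kcal/mol in electronic energy between the minima at the two ends of the path at ωB97M-V/def2-TZVP//B3LYP-D3(BJ)/def2-SVP in the gas phase.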